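`CO[C:5](=O)[C@@:2]1(C)[CH:3]=[CH:4][C:7](c2ccccc2Cl)=[CH:1]1>>CO[C:5](=O)[C@H:1]1[C:2](C)=[CH:3][CH:4]=[C:7]1c1ccccc1Cl`

`CO[C:5](=O)[C@@:2]1(C)[CH:3]=[CH:4][C:7](c2cc(F)cc(F)c2)=[CH:1]1>>CO[C:5](=O)[C@H:1]1[C:2](C)=[CH:3][CH:4]=[C:7]1c1cc(F)cc(F)c1`

Taken from left to right as drawn, the one reaction is a [1,5]-sigmatropic shift of an acyl group around a cyclopentadiene ring and so is the other.

The single change between the two structures is the aryl group on C7: the 2-chlorophenyl member carries a 2-chlorophenyl group there, the 3,5-difluorophenyl member a 3,5-difluorophenyl group. On the left-hand side of each reaction stands a cyclopentadiene whose saturated ring carbon is C2, bearing a methyl group and the ester group, which is attached through its carbonyl carbon C5. On the right-hand side stands an isomeric cyclopentadiene whose saturated ring carbon is C1, bearing a hydrogen atom and the ester group, while C2 keeps the methyl group alone. The bond changes are the same in both members. C5-C1 forms and C5-C2 breaks. In the ring, C2-C3 rises to a double bond and C7-C4 rises to a double bond; C1-C7 drops to a single bond and C4-C3 drops to a single bond. The aryl group stands on C7 on both sides, so it sits on an atom whose ring bonds change. C7 is also next to C1, the carbon that carries the ester group on the right-hand side. C1 stands between C7 and C2, the carbon that carries the ester group on the left-hand side. The chlorine atom and the two fluorine atoms lie further off, on the aryl rings.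

Either member's reaction energy is a difference between the reactant and the product, each at its lowest located minimum: right-hand side less left-hand side; a difference of 1.0 kcal/mol or less is too close to call; above that, the lower reaction energy is the more negative or less positive one; the reaction energies compared are electronic ones, for the gas phase; structures are not part of the comparison: reactants and products are those optimised at B3LYP-D3(BJ)/def2-SVP for both levels.

The 2-chlorophenyl member's reaction energy at B3LYP-D3(BJ)/def2-SVP amounts to -6.2 kcal/mol, the 3,5-difluorophenyl member's to -6.8 kcal/mol; the two differ by 0.6 kcal/mol: too close to call.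

The 2-chlorophenyl member has a reaction energy of -4.7 kcal/mol at B3LYP-D3(BJ)/def2-TZVP, the 3,5-difluorophenyl member one of -5.9 kcal/mol; the two differ by 1.2 kcal/mol, with the 3,5-difluorophenyl member the lower.

On paper, the 3,5-difluorophenyl member's reaction forwards and the 2-chlorophenyl member's backwards add up to an exchange, whose energy is the 3,5-difluorophenyl member's reaction energy less the 2-chlorophenyl member's.

The shifts from B3LYP-D3(BJ)/def2-SVP to B3LYP-D3(BJ)/def2-TZVP are +1.5 kcal/mol (the 2-chlorophenyl member) and +0.9 kcal/mol (the 3,5-difluorophenyl member); with its sign, the difference is -0.6 kcal/mol before and -1.2 kcal/mol after the change, 0.6 kcal/mol apart.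

From 129 reactions of this class 155 pairs were formed and counted: a pair's difference changes by a median of 0.2 kcal/mol, against 0.5 kcal/mol for a reaction energy alone, both as sizes; in eight pairs out of ten the change is 0.5 kcal/mol or less; a lower member can be named at B3LYP-D3(BJ)/def2-SVP in 78 pairs: at B3LYP-D3(BJ)/def2-TZVP the same member is lower in 73, the other in none, and the call is too close in 5; this pair was itself counted.

On a further pair from this class, no correction is applied: the difference at B3LYP-D3(BJ)/def2-SVP is taken over at B3LYP-D3(BJ)/def2-TZVP, and eight times out of ten that misses by 0.5 kcal/mol or less; the lower member stays the lower in 73 of 78 pairs that can be ranked; one reaction energy alone shifts by 0.5 kcal/mol in the median, at least double the 0.2 kcal/mol of a difference; the counts compare one setting with the other and give no verdict on either level.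

This pair's own difference changes by 0.6 kcal/mol between the two settings, outside the rule's 0.5 kcal/mol; no ranking can be given at B3LYP-D3(BJ)/def2-SVP; at B3LYP-D3(BJ)/def2-TZVP the 3,5-difluorophenyl member is the lower.

How often such an estimate holds was counted on some computed cases of the class; for further cases it may hold less often.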